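On seeing `N[CH:3]1[NH:1][C:2](=O)[CH2:7]1`, the forecaster thought of a four-membered ring that splits across two opposite bonds into two unsaturated fragments. The drawn structures fix the bookkeeping. C3-N1 breaks and C7-C2 breaks. C3-C7 rises to a double bond in `N[CH:3]=[CH2:7]`, and N1-C2 rises to a double bond in `O=[C:2]=[NH:1]`. The four reacting atoms are the four ring atoms, and an amino group stands on C3.

The forecaster reasoned that this amino group should decide how unevenly the two bonds give way. It expected C3 to take on cationic character as C3-N1 stretches, and it expected the lone pair of the exocyclic nitrogen to steady that charge. The forecaster argued that N1 could leave with its electron pair the more readily because it is already conjugated with the neighbouring carbonyl group. To the forecaster C7-C2 was a plain carbon-carbon bond with no such help at either end, so it expected that bond to be the less stretched of the two at the saddle point. For the barrier, the forecaster reasoned that two sigma bonds would have to be weakened at once, and it expected the amino group and the leaving fragment to ease the cost only in part. The forecaster judged that the carbon-nitrogen cleavage would be close to complete and the carbon-carbon cleavage only partly under way. It expected the new double bonds to be incomplete as well, so it expected a saddle point midway along the coordinate.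

The geometry comes first. The ring begins with C7-C2 measuring 1.54 Å at the reactant end of the path and C3-N1 measuring 1.49 Å. At the saddle point the calculation gives C7-C2 at 1.72 Å and C3-N1 at 2.51 Å at the transition state, with a single imaginary frequency of 245i cm-1. Within that mode, C3-N1 makes up 57% of the stretching of the two breaking bonds in the imaginary mode.

Lengths alone leave open how much bonding remains, and here a convention is needed: by bond order is meant the Wiberg bond order in the IAO basis, by charge the IAO charge, at B3LYP-D3(BJ)/def2-SVP. The calculation finds that the bond order of C3-N1 at the transition state, 0.07, is smaller than that of C7-C2, 0.65. On the scale of each bond's own change, C3-N1 stands at 92% of its change in bond order at the transition state, whereas C7-C2 stands at 30% of its change in bond order. The two bonds that gain order show a C3-C7 bond order of 1.22 and an N1-C2 bond order of 1.58. The measure of evenness comes out as a synchronicity of 0.49 at the transition state, and the path runs in one stage. The charges bear on the polar picture of the ring opening. The calculation gives N1 with a charge of -0.39 e at the reactant end of the path and C3 with a charge of 0.11 e. At the saddle point it gives N1 with a charge of -0.66 e at the transition state and C3 with a charge of 0.15 e.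

The energies need a convention as well: unless something else is named, an energy here is an electronic energy at M06-2X/def2-TZVP on geometries from B3LYP-D3(BJ)/def2-SVP in the gas phase, and a barrier is counted from the minimum at the reactant end of the path. The calculation gives a barrier of 32.1 kcal/mol in electronic energy above the minimum at the reactant end of the path at M06-2X/def2-TZVP//B3LYP-D3(BJ)/def2-SVP in the gas phase. For the step as a whole it gives a reaction energy of 8.5 kcal/mol in electronic energy between the minima at the two ends of the path at M06-2X/def2-TZVP//B3LYP-D3(BJ)/def2-SVP in the gas phase.

The guesses can now be taken one by one. On the carbon-carbon bond, the blind forecast of 1.95 Å for C7-C2 at the transition state came out 0.23 Å too long. On the carbon-nitrogen bond, the forecast of 2.25 Å for C3-N1 came out 0.26 Å too short. On the energy, the blind forecast of 38.0 kcal/mol for the barrier in electronic energy above the minimum at the reactant end of the path at M06-2X/def2-TZVP//B3LYP-D3(BJ)/def2-SVP in the gas phase came out 5.9 kcal/mol too high. On the place of the saddle point along the path, the blind forecast that the transition state would be central does not hold: the saddle point is late.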